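`[O:9]=[C:2]([N:1]1[CH2:3][CH2:8][N:5]([CH2:4]C)[CH2:7][CH2:6]1)O[C@@H]1CC[C@@]2(OC2)[C@H]([C@@H]1OC)/C(C)=N/OCC1CCCCC1`

A carbamate group sits on N1: its carbon C2 carries the carbonyl oxygen O9 and a second oxygen leading away to a cyclohexane ring. An ethyl group sits on N5, attached through C4. The cyclohexane ring also carries a methoxy group, a spiro epoxide and an oxime ether that ends in a cyclohexylmethyl group. The whole molecule is this: `[O:9]=[C:2]([N:1]1[CH2:3][CH2:8][N:5]([CH2:4]C)[CH2:7][CH2:6]1)O[C@@H]1CC[C@@]2(OC2)[C@H]([C@@H]1OC)/C(C)=N/OCC1CCCCC1`.

No bond forms or breaks: this is a piperazine ring moving out of its chair. The moving atoms are C8-C3-N1-C6-C7-N5, with N1 and N5 facing each other across the ring, and the substituents on those nitrogens are carried along as it folds. Energies and structures were obtained with OrbMol v2, which is a neural network potential. The drawing leaves several questions open. Does C4 begin axial or equatorial? Is the starting chair the lower of the two chairs? What shape does the ring reach at the second minimum? How far does the ring pucker along the way? Does N5 change its pyramidal shape? Does N1 stay flat with C2 in the transition state?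

C4 on N5 is axial in the starting chair. Whether this chair is the lower of the two was not computed. A chair lies at the start and a twist-boat at the end. The potential mimics ωB97M-V in def2-TZVPD. In the chair the total pucker of the ring is 0.55 Å, at the transition state 0.58 Å, in the twist-boat 0.72 Å. The sum of the three bond angles at N5 moves from about 340° through 335° in the transition structure to about 335°. At the saddle point the departure from flat about N1-C2 comes to about 0°.

The energies complete the answer. Barriers start from the first minimum, as gas-phase electronic energy. Leaving the chair, the ring makes a climb of 7.1 kcal/mol to the saddle point. The barrier belongs to a single starting conformer. Counted from the start, the final form is 5.4 kcal/mol higher. The twist-boat is held by a return barrier of 1.7 kcal/mol. The step stops short of the other chair, which was left out.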